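In `O=C(C(F)(F)F)[C:4](/[CH:5]=[CH:8]/COC[CH:1]=[CH2:9])=[CH2:3]>>O=C(C(F)(F)F)[C:4]1=[CH:5][C@H:8]2COC[C@H:1]2[CH2:9][CH2:3]1`, the new bonds C8-C1 and C3-C9 form, while C8-C5, C4-C3 and C1-C9 each drop to a single bond and C5-C4 rises to a double bond. The starting material is an open-chain triene with an ether link in its chain. Four of its carbons, C3, C4, C5 and C8, make up the diene, with a double bond at each end and a single bond between C4 and C5. C3 is a methylene end. C4 carries a ketone carbonyl group, and the far side of that carbonyl bears a trifluoromethyl group. C5 carries one hydrogen, and C8 carries one hydrogen and the chain, which is drawn trans to C4 across the double bond. From C8 the chain runs through a methylene group, the ether oxygen and a second methylene group to C1. C1 carries one hydrogen and is double-bonded to C9, a second methylene end. The product has a new six-membered ring of carbons, made of C3, C4, C5, C8, C1 and C9, and a new five-membered ring made of C8, C1, the two methylene carbons and the oxygen. The two rings share the new bond between C8 and C1, and each of these two carbons now bears one hydrogen.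

The numbers of 53 reactions of our own computing, each, as drawn, an intramolecular Diels-Alder reaction, stand together on a card (a summary in numbers, counted over reactions of one class) of this reaction's class; without exception they start from a triene whose diene and alkene are joined by an ether tether; for each the path counted is the one that gives a cis ring fusion. At ωB97M-V/def2-TZVP//B3LYP-D3(BJ)/def2-SVP in the gas phase, all energies are electronic; a barrier counts from the minimum at the reactant end of the path. 22.0 kcal/mol is the card's median barrier, and 20.1 kcal/mol to 26.0 kcal/mol holds eight of ten of its barriers. As an estimate for a member left out, the median of the others has a mean absolute error of 2.1 kcal/mol; for 68% of the members it lies within two kcal/mol. This reaction's own estimate, made without it, is 22.1 kcal/mol. Calculated, this reaction's barrier is 19.1 kcal/mol. This barrier lies under the lower end of the span in which eight of ten of the card's barriers lie. The estimate came out 3.0 kcal/mol too high, a miss larger than the card's mean error of 2.1 kcal/mol. The two forming bonds go by length on the card: the shorter of each reaction with the shorter ones, the longer with the longer; at the saddle point, the shorter forming bond (C3-C9 here) measures 2.12 Å to 2.23 Å in eight of ten of the card's reactions, 2.19 Å by the card's estimate and 2.16 Å in the calculation; the longer forming bond (C8-C1 here) measures 2.26 Å to 2.42 Å in eight of ten of the card's reactions, 2.33 Å by the card's estimate and 2.42 Å in the calculation.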